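`C[c:3]1[n:9][c:5](C)[n:7](C)[c:4]1O`

A methyl group sits on each of C3, C5 and N7 and a hydroxyl group on C4, while N9 bears no group, in the step `C[c:3]1[n:9][c:5](C)[n:7](C)[c:4]1O>>C[C:3]1(/[C:4](O)=[N:7]/C)[N:9]=[C:5]1C`.

A carbon-carbon bond forms, an aromatic carbon-nitrogen bond breaks, two aromatic carbon-nitrogen bonds become double bonds, an aromatic carbon-carbon bond becomes a single bond and an aromatic carbon-nitrogen bond becomes a single bond: this pattern the step shares with the other members of its class, steps that start from one molecule, all from two public data sets, all recomputed at one level. Membership goes by the changing bonds and by which of them share an atom, not by what else the molecule bears; the largest member has 9 non-hydrogen atoms.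

The reactant is an imidazole, a five-membered ring running C3, N9, C5, N7, C4, with C4 bonded back to C3. Within this ring C5 lies between the two nitrogens, C4 stands next to N7, and C3 stands next to N9. The product is an isomer of the reactant. N7-C5 breaks, and the five-membered ring opens. C5-C3 forms, a new carbon-carbon bond between two atoms that were both bonded to N9, and C3, N9 and C5 make up a new three-membered ring, an azirine. In that ring C5-N9 rises to a double bond and C3-N9 drops to a single bond. Outside it, C4-C3 drops to a single bond and N7-C4 rises to a double bond, a carbon-nitrogen double bond whose C4 bears the hydroxyl group and whose N7 bears the methyl group. N7, a ring member in the reactant, now stands outside the ring, joined only to C4 and its methyl group. C3 now carries four single bonds, to N9, C5, C4 and its methyl group, and is the saturated carbon of the new ring.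

Measured from the minimum at the reactant end of the path, the two barriers share one level, B3LYP-D3(BJ)/def2-SVP, which also gave geometries and harmonic frequencies; the gas counts as ideal, 1 atm, 298.15 K; in this class one molecule passes through the saddle point. From electronic to Gibbs free energy a barrier adds three changes: zero-point energy, thermal enthalpy, and entropy times minus the temperature. -4.3 kcal/mol: that is the correction of this step, whose barrier is 95.7 kcal/mol in electronic energy and 91.4 kcal/mol in free energy. One molecule keeps its translation and nearly all its rotation: the entropy term alone comes to -1.0 kcal/mol. -4.2 kcal/mol is the median correction over 51 of the class's steps, and -5.1 kcal/mol to -3.2 kcal/mol holds four in five of them; the step told here lies inside that range. An estimate for a further step of the class: its electronic barrier with 4.2 kcal/mol taken off, give or take 1.0 kcal/mol; at least four counted steps in five bear that out. The rule's answer for this step is 91.5 kcal/mol, the calculated barrier 91.4 kcal/mol; they part by 0.1 kcal/mol: inside the margin.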